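`Br/[CH:2]=[CH:4]/[CH:6]=[CH2:3].C[C:9]1=[CH:7]CCC1=O`

Both reactions start from the same diene, `[CH2:3]=[CH:6]/[CH:4]=[CH:2]/Br`, whose end carbon C2 carries a bromine while its other end, C3, is a methylene group. The partner is a five-membered ring ketone with one carbon-carbon double bond, from C9 to C7, and C9 stands next to the carbonyl carbon. In the methyl member this partner is `C[C:9]1=[CH:7]CCC1=O`, in the bromo member `O=C1CC[CH:7]=[C:9]1Br`. The one change is the group on C9, and C9 is an atom that gains a bond: C3-C9 forms, and C2-C7 forms in the same step. C6-C4 rises to a double bond, while C3-C6, C4-C2 and C9-C7 drop to single bonds. The reacting atoms form a ring of six atoms, in an endo arrangement, in both members.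

From the structures alone, one would expect the two groups to pull in opposite directions. The forecaster reasoned that a bromine beside the carbonyl would lower the acceptor orbital of the enone. A methyl group on the same carbon should raise that orbital and weaken the main interaction with the diene. The forecaster judged the two groups to be of comparable size at C9 and expected that term to decide nothing. The forecaster expected the lower barrier for the bromo member, and it expected a gap driven by the electronic contrast between the two groups.

Energies are given in electronic energy at ωB97M-V/def2-TZVP//B3LYP-D3(BJ)/def2-SVP in the gas phase, unless something else is named, and a barrier is counted from the separated molecules. The blind forecast that the bromo member would have the lower barrier holds: the barrier in electronic energy above the separated molecules at ωB97M-V/def2-TZVP//B3LYP-D3(BJ)/def2-SVP in the gas phase for the bromo member, 19.2 kcal/mol, is lower than that for the methyl member, 20.6 kcal/mol. Concerning the size of the difference, the blind forecast of 2.5 kcal/mol for the gap by which the bromo member would lie below the other, both barriers taken in electronic energy above the separated molecules at ωB97M-V/def2-TZVP//B3LYP-D3(BJ)/def2-SVP in the gas phase, came out 1.1 kcal/mol too large, which counts as a hit. In the calculation, the barrier in electronic energy above the separated molecules at ωB97M-V/def2-TZVP//B3LYP-D3(BJ)/def2-SVP in the gas phase of the bromo member lies 1.4 kcal/mol below that of the methyl member.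

By bond order is meant the Wiberg bond order in the IAO basis, by charge the IAO charge, at B3LYP-D3(BJ)/def2-SVP. The group stands on C9, and the bond to ask about next is C3-C9. C3-C9 at the transition state of the bromo member, 2.39 Å, is longer than that bond at the transition state of the methyl member, 2.35 Å. The other forming bond is C2-C7, at the bromine-bearing end of the diene. C2-C7 at the transition state of the methyl member, 2.14 Å, is longer than that bond at the transition state of the bromo member, 2.10 Å. Taking one member at a time, C3-C9 at the transition state of the methyl member, 2.35 Å, is longer than C2-C7, 2.14 Å, and C2-C7 at the transition state of the bromo member, 2.10 Å, is shorter than C3-C9, 2.39 Å. At the transition state of the bromo member, C2-C7 is further along than C3-C9. The transition state is early in both members.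

The atom that carries the changed group also has a charge to compare. The charge on C9 at the transition state of the bromo member, -0.14 e, is more negative than that at the transition state of the methyl member, -0.04 e, and the two members are about the same in the charge on C3, the charge on C2 and the charge on C7, all at the transition state.

In each product C9 is a quaternary carbon shared by both rings, and the bromine of the diene stays on C2. The reaction energy in electronic energy between the separate, relaxed molecules of the two sides at ωB97M-V/def2-TZVP//B3LYP-D3(BJ)/def2-SVP in the gas phase for the bromo member, -43.7 kcal/mol, is lower than that for the methyl member, -38.8 kcal/mol. The barrier in electronic energy above the separated molecules at B3LYP-D3(BJ)/def2-SVP in the gas phase for the methyl member, 14.2 kcal/mol, is higher than that for the bromo member, 12.5 kcal/mol.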